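`C1CC1[NH2+:3][BH3-:9].CC(C)[CH:4]=[O:2]`

Two bonds have to be made here, H3-O2 and H9-C4, and two have to be broken, H3-N3 and B9-H9, as you can read from the reaction as drawn: `C1CC1[NH2+:3][BH3-:9].CC(C)[CH:4]=[O:2]>>C1CC1[NH:3][BH2:9].CC(C)[CH2:4][OH:2]`. The step drawn here, read from left to right, is a transfer of two hydrogens from an amine borane to a carbonyl group.

Start on the left with `[BH3-:9][NH2+:3]C1CC1`. You will spot a three-membered carbon ring in it. That ring is bonded to N3, which also holds B9 and two hydrogens, one of them H3. B9 holds three hydrogens, one of them H9. Notice the formal charges as well: plus on N3, minus on B9. Now take the partner, `CC(C)[CH:4]=[O:2]`. Its carbonyl group joins C4 to O2, and C4 carries one hydrogen and the carbon with the two methyl groups.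

Go across to the right side and check where each atom has gone. The former H3 stands on O2 and the former H9 stands on C4. C4-O2 drops to a single bond. N3 and B9 are still joined, and neither carries a formal charge now. So you have two hydrogens to follow, each with an old partner and a new one.

We need two conventions for the walk along the path. By bond order is meant the Wiberg bond order in the IAO basis, by charge the IAO charge. Barriers are counted from the complex of the two partners; unless something else is named they are given in electronic energy, in the gas phase, at B3LYP-D3(BJ)/def2-SVP.

Where does the transition state lie? The transition state comes at 45% of the stretch of the path in which the bonds change. Now look at the four bonds to H3 and H9. At 45% of the stretch of the path in which the bonds change the electronic energy at B3LYP-D3(BJ)/def2-SVP in the gas phase is 9.6 kcal/mol above the complex of the two partners, with H3-O2 at 1.36 Å (bond order 0.29), H9-C4 at 1.38 Å (0.43), H3-N3 at 1.15 Å (0.60), B9-H9 at 1.38 Å (0.51).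

How high is that pass? The calculation gives a 9.6 kcal/mol barrier in electronic energy above the complex of the two partners at B3LYP-D3(BJ)/def2-SVP in the gas phase. Beside it stands a 13.3 kcal/mol barrier in electronic energy above the complex of the two partners at ωB97M-V/def2-TZVP//B3LYP-D3(BJ)/def2-SVP in the gas phase.

How far have the bond changes come at that pass? Judged by how far the bond changes have come at the transition state, 38% on average (under 40% early, over 60% late), the transition state is early; the per cent of the stretch says where it lies on the way, which is another measure.

Do H3-O2 and H3-N3 change together, or one after the other? Along the path H3-O2 and H3-N3 change together. H3-O2 is half changed at 51% of the stretch of the path in which the bonds change, and H3-N3 is half changed at 51% of that stretch.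

Turn to H9, which goes from B9 to C4: where do its two bonds change? B9-H9 is half changed at 46% of that stretch, and H9-C4 is half changed at 46% of that stretch. Now set the two hydrogens side by side at the pass. H9-C4 is further along than H3-N3 at the transition state.

Go on along the path and take the same four bonds to H3 and H9 once more. At 75% of the stretch of the path in which the bonds change the electronic energy at B3LYP-D3(BJ)/def2-SVP in the gas phase is 5.7 kcal/mol below the complex of the two partners, with H3-O2 at 0.98 Å (bond order 0.75), H9-C4 at 1.12 Å (0.82), H3-N3 at 1.70 Å (0.12), B9-H9 at 1.72 Å (0.13).

The point at 75% of that stretch is not the path's end: its energy stands 9.7 kcal/mol above the minimum at the product end of the path. The calculation finds a reaction energy in electronic energy between the minima at the two ends of the path at B3LYP-D3(BJ)/def2-SVP in the gas phase that comes to -15.4 kcal/mol.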